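What barrier do three levels of theory give for the step `COC(OC)[CH2:1][OH:6].C[C:9](CF)=[O:2]>>COC(OC)[CH:1]=[O:6].C[C@@H:9](CF)[OH:2]`, when all three use the structures of a single optimisation?

Four bonds have to be made or broken: H1-C9 and H6-O2 form, while H1-C1 and O6-H6 break. C1-O6 rises to a double bond, and C9-O2 drops to a single bond. In the alcohol `COC([CH2:1][OH:6])OC`, C1 bears O6, which carries H6. C1 also bears H1, a second hydrogen that stays in place, and the carbon with the two methoxy groups. In the ketone `C[C:9](=[O:2])CF`, C9 bears O2, a methyl group and a fluoromethyl group. H1 passes from C1 to C9 and H6 passes from O6 to O2, which leaves the aldehyde `COC(C=O)OC` and the alcohol `C[C@H](O)CF`. As drawn, from left to right, this step is an uncatalysed transfer of two hydrogens from an alcohol to a carbonyl group.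

The saddle point of this transfer and the minima on both sides were optimised at B3LYP-D3(BJ)/def2-SVP, and every other level is a single point on those geometries. How high does the saddle point stand at the level of the optimisation? What do the two other levels give on those structures?

The level is B3LYP-D3(BJ)/def2-SVP in the gas phase, the energies are given in electronic energy and a barrier is counted from the separated molecules, unless something else is named. The optimised structures themselves have a barrier that comes to 21.2 kcal/mol above the separated molecules, in electronic energy at B3LYP-D3(BJ)/def2-SVP in the gas phase. A single point with the basis set changed gives a barrier that comes to 24.4 kcal/mol above the separated molecules, in electronic energy at B3LYP-D3(BJ)/6-31G(d)//B3LYP-D3(BJ)/def2-SVP in the gas phase. A single point with the functional changed gives a barrier that comes to 19.8 kcal/mol above the separated molecules, in electronic energy at PBE0-D3(BJ)/def2-SVP//B3LYP-D3(BJ)/def2-SVP in the gas phase.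

Now the energy of the whole step, in the same sequence of levels. The level of the optimisation assigns it a reaction energy of 6.5 kcal/mol between the separate, relaxed molecules of the two sides, in electronic energy at B3LYP-D3(BJ)/def2-SVP in the gas phase. The change of basis set yields a reaction energy of 6.4 kcal/mol between the separate, relaxed molecules of the two sides, in electronic energy at B3LYP-D3(BJ)/6-31G(d)//B3LYP-D3(BJ)/def2-SVP in the gas phase. The change of functional yields a reaction energy of 7.2 kcal/mol between the separate, relaxed molecules of the two sides, in electronic energy at PBE0-D3(BJ)/def2-SVP//B3LYP-D3(BJ)/def2-SVP in the gas phase.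

How far does each single-point barrier lie from the barrier at the level of the optimisation? From B3LYP-D3(BJ)/def2-SVP to B3LYP-D3(BJ)/6-31G(d)//B3LYP-D3(BJ)/def2-SVP the barrier, counted from the separated molecules, rises by 3.2 kcal/mol; both barriers are in electronic energy in the gas phase. From B3LYP-D3(BJ)/def2-SVP to PBE0-D3(BJ)/def2-SVP//B3LYP-D3(BJ)/def2-SVP the barrier, counted from the separated molecules, falls by 1.4 kcal/mol; both barriers are in electronic energy in the gas phase. Outside that comparison, ωB97M-V/def2-TZVP, which benchmarks usually find more accurate, gives this step a barrier of 31.5 kcal/mol on the same geometries.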